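Which bonds have to be made here, and which have to be broken? Take the reaction as drawn: `CC(C)(C)[C:1]#[N+:8][CH2-:7].C1CC1[C:6]#[CH:5]>>CC(C)(C)[C:1]1=[N:8][CH2:7][C:6](C2CC2)=[CH:5]1`. Two bonds form, C1-C5 and C7-C6, and the drawing shows none breaking. Now read the atoms one by one. C7 is a methylene end with the formal minus charge, N8 holds the formal plus charge, and C1 bears the tert-butyl group. On the other molecule, C6 bears the cyclopropyl group and C5 keeps its hydrogen. The C5-C6 and C1-N8 triple bonds on the left are drawn as double bonds on the right. C1 is joined to C5 and C7 to C6 in the product, so a ring closes. Count around the ring of the product and you get five atoms, one of them nitrogen. The step drawn here, read from left to right, is a 1,3-dipolar cycloaddition of a nitrile ylide to an alkyne.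

Where do the geometries come from? The saddle point and the minima on both sides were optimised at B3LYP-D3(BJ)/def2-SVP, and every other level you meet today is a single point on those geometries. That leaves two open questions. How high is the barrier at the geometry's own level? And how far does the number differ from level to level?

The level is B3LYP-D3(BJ)/def2-SVP in the gas phase, the energies are given in electronic energy and a barrier is counted from the separated molecules, unless something else is named. Start at home: the calculation has a barrier that comes to 6.5 kcal/mol in electronic energy above the separated molecules at B3LYP-D3(BJ)/def2-SVP in the gas phase. And the whole step? It carries a reaction energy that comes to -93.3 kcal/mol in electronic energy between the separate, relaxed molecules of the two sides at B3LYP-D3(BJ)/def2-SVP in the gas phase.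

Now keep the functional and change the basis set. On those geometries you get a barrier that comes to 5.3 kcal/mol in electronic energy above the separated molecules at B3LYP-D3(BJ)/6-31G(d)//B3LYP-D3(BJ)/def2-SVP in the gas phase. For the whole step, the same calculation has a reaction energy that comes to -96.8 kcal/mol in electronic energy between the separate, relaxed molecules of the two sides at B3LYP-D3(BJ)/6-31G(d)//B3LYP-D3(BJ)/def2-SVP in the gas phase. What is the shift? With B3LYP-D3(BJ)/def2-SVP as the reference, B3LYP-D3(BJ)/6-31G(d)//B3LYP-D3(BJ)/def2-SVP gives a barrier, counted from the separated molecules, that is 1.2 kcal/mol lower, in electronic energy in the gas phase.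

Next, you change the functional and return to the basis set you began with. Here you read a barrier that comes to 5.6 kcal/mol in electronic energy above the separated molecules at PBE0-D3(BJ)/def2-SVP//B3LYP-D3(BJ)/def2-SVP in the gas phase. The step as a whole comes with a reaction energy that comes to -104.2 kcal/mol in electronic energy between the separate, relaxed molecules of the two sides at PBE0-D3(BJ)/def2-SVP//B3LYP-D3(BJ)/def2-SVP in the gas phase. With B3LYP-D3(BJ)/def2-SVP as the reference, PBE0-D3(BJ)/def2-SVP//B3LYP-D3(BJ)/def2-SVP moves the barrier, counted from the separated molecules, by no more than 0.9 kcal/mol, in electronic energy in the gas phase: the two values count as about the same.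

Stay with that functional and take one further basis set. On the same geometries you now find a barrier that comes to 6.8 kcal/mol in electronic energy above the separated molecules at PBE0-D3(BJ)/def2-TZVP//B3LYP-D3(BJ)/def2-SVP in the gas phase. Its figure for the whole step is a reaction energy that comes to -99.6 kcal/mol in electronic energy between the separate, relaxed molecules of the two sides at PBE0-D3(BJ)/def2-TZVP//B3LYP-D3(BJ)/def2-SVP in the gas phase. With B3LYP-D3(BJ)/def2-SVP as the reference, PBE0-D3(BJ)/def2-TZVP//B3LYP-D3(BJ)/def2-SVP moves the barrier, counted from the separated molecules, by no more than 0.3 kcal/mol, in electronic energy in the gas phase: the two values count as about the same.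

One functional remains, and you meet it with that last basis set. What does it give? The calculation has a barrier that comes to 9.0 kcal/mol in electronic energy above the separated molecules at ωB97M-V/def2-TZVP//B3LYP-D3(BJ)/def2-SVP in the gas phase. For the whole step you find a reaction energy that comes to -96.7 kcal/mol in electronic energy between the separate, relaxed molecules of the two sides at ωB97M-V/def2-TZVP//B3LYP-D3(BJ)/def2-SVP in the gas phase. With B3LYP-D3(BJ)/def2-SVP as the reference, ωB97M-V/def2-TZVP//B3LYP-D3(BJ)/def2-SVP gives a barrier, counted from the separated molecules, that is 2.5 kcal/mol higher, in electronic energy in the gas phase.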